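`[CH3:9][OH:4].C[C:7](C)=[N:8]c1ccc(Br)cc1`

On the left of the drawing, a hydroxyl group sits on C9, two methyl groups and a double bond to N8 sit on C7, and a para-bromophenyl ring sits on N8: `[CH3:9][OH:4].C[C:7](C)=[N:8]c1ccc(Br)cc1>>[CH2:9]=[O:4].C[CH:7](C)[NH:8]c1ccc(Br)cc1`. As drawn, from left to right, this step is an uncatalysed transfer of two hydrogens from an alcohol to an imine. The alcohol is methanol: C9 carries three hydrogens, H9 among them, and O4 carries H4, the hydrogen of the hydroxyl group. The imine is the one built from acetone and para-bromoaniline. As drawn, neither C7 nor N8 carries a hydrogen on the left. On the right stand formaldehyde, with C9 bearing two hydrogens, and the amine, a para-bromoaniline with an isopropyl group on its nitrogen. C7 is the carbon of that isopropyl group that is bonded to nitrogen, and N8 is the amine nitrogen, with one hydrogen on it. Two bonds are new on the product side, H9-C7 and H4-N8. Two are gone, H9-C9 and O4-H4. C9-O4 rises to a double bond, and C7-N8 drops to a single bond. By reaction energy is meant the difference between the separate, relaxed molecules of the two sides; both levels are run on one set of geometries, from B3LYP-D3(BJ)/def2-SVP; electronic energies in the gas phase are used throughout. At B3LYP-D3(BJ)/def2-SVP this step's reaction energy is -2.6 kcal/mol; at B3LYP-D3(BJ)/def2-TZVP it is 0.9 kcal/mol, a shift of +3.5 kcal/mol; the reaction energy's sign turns between the two levels. Within the class, over 168 counted steps, the median shift is +2.1 kcal/mol, with eight of ten between +1.2 kcal/mol and +3.2 kcal/mol; this step, one of those counted, lies over that span. As to a further step of the class, its reaction energy at B3LYP-D3(BJ)/def2-SVP plus 2.1 kcal/mol stands for the one at B3LYP-D3(BJ)/def2-TZVP, usually to within 1.1 kcal/mol, as far as that span reaches from the median; what the margin covers is the shift's spread among the counted steps, not the error of either level. On this step: -2.6 kcal/mol plus 2.1 kcal/mol gives -0.5 kcal/mol; the calculation at B3LYP-D3(BJ)/def2-TZVP has 0.9 kcal/mol, a gap of 1.4 kcal/mol, outside the margin.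

How often such an estimate holds was counted on some computed cases of the class; for further cases it may hold less often.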